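Let us start at the board with the four ketenes and the one aldehyde they all meet. We draw `O=[C:7]=[CH:4]Br`, `C[CH:4]=[C:7]=O`, `O=[C:7]=[CH:4]Cl` and `O=[C:7]=[CH:4]F` in a row, and beside them the aldehyde `[O:9]=[CH:2]C1OCCO1`. On each ketene the terminal carbon, C4, bears one hydrogen and the group that varies. Its neighbour C7 is the central carbon, and it carries its oxygen and nothing besides. On the aldehyde, C2 is the carbonyl carbon and O9 is the carbonyl oxygen. C2 bears one hydrogen and a ring carbon flanked by two oxygens. That ring has five atoms, and we draw it unchanged in all four reactions.

We can take the bromo member as our drawing for what happens: `O=[C:7]=[CH:4]Br.C1COC([CH:2]=[O:9])O1>>O=[C:7]1[C@H:4](Br)[C@@H:2](C2OCCO2)[O:9]1`. Two bonds form, C4-C2 and C7-O9. C4-C7 drops to a single bond, and C2-O9 drops to a single bond. Each product, like `O=C1O[C@H](C2OCCO2)[C@H]1Br`, carries a new four-membered ring made of one oxygen and three carbons.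

So where does the variation sit? It sits directly on a reacting atom. C4 is the carbon that takes up the new bond to C2. C7 is next door to the carbon that carries the group. In the bromo, chloro and fluoro members a halogen atom is bonded straight to C4. In the methyl member a carbon is bonded there. That gives us two groups on the board, three halogens and one carbon group, while C7, C2 and O9 carry the same things in all four members.

Let us hear what a forecaster made of these structures alone, with no numbers in hand. The forecaster reasoned that anything making C7 poorer in electrons and easing negative charge at C4 would lower the barrier. The forecaster reasoned that the methyl group would push electrons into the ketene and would therefore give the highest barrier of the four. The forecaster expected that all three halogens would lie below methyl, since they should withdraw electrons and stabilise charge on C4. The forecaster thought that fluorine would withdraw the most and would also donate the most through its lone pairs, and that this back-donation would partly cancel its activation. Chlorine and bromine should donate more weakly through their diffuse lone pairs. The forecaster reasoned that bromine would accommodate the charge shifts most easily as the most polarizable of the three. The forecaster judged that the barriers would rise from bromo through chloro and fluoro to methyl.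

Now we need energies. For everything we write from here on, barriers are counted from the separated molecules; unless something else is named they are given in electronic energy, in the gas phase, at ωB97M-V/def2-TZVP//B3LYP-D3(BJ)/def2-SVP.

Now the ordering of the four barriers: the blind forecast that the barriers would rise in the order the bromo member, the chloro member, the fluoro member and the methyl member does not hold: in rising order of the barrier in electronic energy above the separated molecules at ωB97M-V/def2-TZVP//B3LYP-D3(BJ)/def2-SVP in the gas phase: the fluoro member, 10.1 kcal/mol; the bromo member, 15.7 kcal/mol, and the chloro member, 15.9 kcal/mol, about the same; the methyl member, 18.6 kcal/mol. The calculation leaves us with a range of 8.5 kcal/mol between the lowest and the highest value of the barrier in electronic energy above the separated molecules at ωB97M-V/def2-TZVP//B3LYP-D3(BJ)/def2-SVP in the gas phase in the series.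

What changes from member to member along with that barrier? We take one quantity at a time, starting with the energy of the whole change from ketene and aldehyde to the ring.

In rising order of the reaction energy in electronic energy between the separate, relaxed molecules of the two sides at ωB97M-V/def2-TZVP//B3LYP-D3(BJ)/def2-SVP in the gas phase: the fluoro member, -50.4 kcal/mol; the chloro member, -42.7 kcal/mol, and the bromo member, -42.2 kcal/mol, about the same; the methyl member, -40.3 kcal/mol.

Does the reaction energy go along with the barrier here?

Among the four members, in every pair that differs in both, the lower barrier in electronic energy above the separated molecules at ωB97M-V/def2-TZVP//B3LYP-D3(BJ)/def2-SVP in the gas phase goes with the lower reaction energy between the separate, relaxed molecules of the two sides.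

Now we turn to the geometry at the transition state and write down the new carbon-carbon bond.

In rising order of the length of C4-C2 at the transition state: the methyl member, 2.17 Å, and the bromo member, 2.20 Å, about the same; the chloro member, 2.29 Å; the fluoro member, 2.35 Å.

And does the C4-C2 distance go along with the barrier?

Among the four members, in every pair that differs in both, the lower barrier in electronic energy above the separated molecules at ωB97M-V/def2-TZVP//B3LYP-D3(BJ)/def2-SVP in the gas phase goes with the longer C4-C2 distance at the transition state; in one further pair the barrier differs though that distance does not.

The other new bond, C7-O9, goes on the board next. For the first pair we write C7-O9 at 1.90 Å at the transition state of the bromo member and C7-O9 at 1.94 Å at the transition state of the methyl member. Beside them stand C7-O9 at 1.85 Å at the transition state of the chloro member and C7-O9 at 1.88 Å at the transition state of the fluoro member.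

Next come bond orders and charges, and the charges are IAO charges and the bond orders are of Wiberg's kind, in the IAO basis, at B3LYP-D3(BJ)/def2-SVP. The transition state is early in all four members. Let us take the members in pairs: the two forming bonds have made 30% of their change in bond order on average at the transition state of the fluoro member, and the two forming bonds have made 33% of their change in bond order on average at the transition state of the bromo member. For the other pair, the two forming bonds have made 33% of their change in bond order on average at the transition state of the methyl member, and the two forming bonds have made 33% of their change in bond order on average at the transition state of the chloro member.

How evenly do the two bonds change? The calculation gives a synchronicity of 1.00 at the transition state of the bromo member and a synchronicity of 0.93 at the transition state of the methyl member. Alongside those we have a synchronicity of 0.90 at the transition state of the chloro member and a synchronicity of 0.87 at the transition state of the fluoro member. C4-C2 and C7-O9 are about equally far along at the transition state of the methyl member.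

Now the charge on the carbon that carries the group.

In rising order of the charge on C4 at the transition state: the bromo member, -0.38 e; the chloro member, -0.33 e; the methyl member, -0.29 e; the fluoro member, -0.04 e.

Does the charge on C4 go along with the barrier?

Among the four members, in three of the five pairs that differ in both, the lower barrier in electronic energy above the separated molecules at ωB97M-V/def2-TZVP//B3LYP-D3(BJ)/def2-SVP in the gas phase goes with the less negative charge on C4 at the transition state, in the other two with the more negative: the two do not go one way together.

Its neighbour C7 goes on the board next. In rising order of the charge on C7 at the transition state: the fluoro member, 0.42 e; the chloro member, 0.46 e, and the bromo member, 0.47 e, and the methyl member, 0.47 e, about the same.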